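Look at this reaction with me: `N(OC[C:7]#[CH:9])=C1CCN(C)CC1.C1C(CCCC1)[N:8]=[N+:3]=[N-:4]>>C1CN(C)CCC1=NOC[c:7]1[n:8]([n:3][n:4][cH:9]1)C1CCCCC1`.

The forecaster thought that this alkyne would get little electronic help. It reasoned that a simple oxymethyl group, with an oxygen pulling weakly through the methylene, would polarise the triple bond only mildly. The forecaster had the structures, the changing bonds, the method and the questions, and no number. As drawn, the step is a cycloaddition of an azide to a terminal alkyne that gives the 1,5-triazole.

What can you read off the drawing for yourself? C7 carries the methylene of the oxime ether arm, C9 is the terminal carbon, and N8 carries the cyclohexyl ring. Two bonds form, C9-N4 and C7-N8.

How high should the barrier be? The forecaster reasoned that the cost of bending the azide and the alkyne would be the main item. It argued that counting from the two partners in contact would raise the number, since that contact would have to be given up. The forecaster judged that this orientation would put the secondary cyclohexyl group next to the propargylic methylene, and that this would add a small penalty.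

And the transition state? The forecaster reasoned that the cyclohexyl ring and the oxime ether arm would hold back C7-N8, so that bond should be the longer of the two. It reasoned that C9-N4 would be free to advance further, with an accessible terminal carbon and an end nitrogen bearing no substituent. The forecaster concluded that C9-N4 would be the shorter bond.

Now the calculation. The scale is gas-phase electronic energy, from the complex of both partners. The origin of the energies and structures is the neural network potential OrbMol v2. The potential stands in for ωB97M-V with def2-TZVPD. A small network taught on like steps at the potential's target DFT level corrected both geometries and energies.

What is the barrier, then? The calculation yields a 22.3 kcal/mol barrier. The blind forecast of 23.0 kcal/mol for the barrier ended up 0.7 kcal/mol too high. Set the reactant and the product side by side and you get a -72.0 kcal/mol reaction energy, between the two end minima. The barrier counts from a single conformer and arrangement of the partners, and a lower one may exist.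

Now the bonds. Charges and Wiberg bond orders were taken from GFN2-xTB. At the transition state, the new bonds carry a C9-N4 bond order of 0.29 at the saddle point and a C7-N8 bond order of 0.25. The bonds of the old framework, in that same picture, show a C9-C7 bond order of 2.59, an N8-N3 bond order of 1.48 and an N3-N4 bond order of 2.06. Turn to the product, and you find C9-N4 measuring 1.35 Å in the path's last minimum and C7-N8 measuring 1.35 Å in the path's last minimum.

What do the two new bonds measure at the transition state? For the bond at the terminal carbon, you see C9-N4 measuring 2.12 Å in the transition structure. The guess of 2.08 Å for C9-N4 came out 0.04 Å too short. And the bond at the carbon bearing the arm? The optimised structure has C7-N8 of length 2.15 Å at the saddle point. The forecast of 2.22 Å for C7-N8 lay 0.07 Å too long.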